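In `C[B:8](C)[CH2:4]/[CH:5]=[CH:7]/OC(F)(F)F>>C[B:8](C)[C@H:7](OC(F)(F)F)[CH:5]=[CH2:4]`, the boron atom B8 carries two methyl groups and the methylene carbon C4, and the other end of the three-carbon chain, C7, carries a trifluoromethoxy group and one hydrogen. The step drawn here, read from left to right, is a 1,3-borotropic shift of an allylboron compound.

The reactant is an open-chain, neutral molecule with no ring and no formal charge. Its boron has three carbon neighbours, each joined by a single bond, and no fourth group. C4 bears two hydrogens besides its bonds to B8 and C5. C5 bears one hydrogen and stands in the middle of the chain, joined to C4 by a single bond and to C7 by a double bond. That double bond is drawn with C4 and the oxygen on opposite sides. The oxygen bridges C7 and the carbon of the trifluoromethyl group, which holds three fluorine atoms. C7 has three neighbours in the reactant: C5, the oxygen and its hydrogen.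

Four bonds change in the step, all among the atoms B8, C4, C5 and C7. B8-C4 breaks and B8-C7 forms. C4-C5 rises to a double bond, and C5-C7 drops to a single bond. The bonds from boron to the two methyl groups, the bond from C7 to the oxygen and every bond to hydrogen stay as drawn.

New in the product is a carbon bearing four different groups: C7 now holds boron, the oxygen, its hydrogen and C5, and it is drawn with one defined configuration. C4 is now the methylene end of a terminal double bond and has no bond to boron.

Counted from the reactant at its lowest located minimum; in this class one molecule passes through the saddle point; all at B3LYP-D3(BJ)/def2-SVP, geometries and harmonic frequencies too, as an ideal gas at 298.15 K and 1 atm. A Gibbs free energy of activation adds to the electronic barrier the changes in zero-point energy, thermal enthalpy and, times minus the temperature, entropy. 15.7 kcal/mol in electronic energy, 19.9 kcal/mol in free energy: a correction of +4.2 kcal/mol. One molecule keeps its translation and nearly all its rotation: the entropy term alone comes to +4.4 kcal/mol. Over 131 counted reactions of the class: a median of +2.8 kcal/mol, +1.4 kcal/mol to +4.1 kcal/mol for four in five; here it lies over that range. What to try on a further reaction of the class: add 2.8 kcal/mol, allow a margin of 1.4 kcal/mol; at least four cases in five stayed inside that. This reaction's own sum, 18.5 kcal/mol, misses the computed 19.9 kcal/mol by 1.4 kcal/mol: inside the margin; the margin is the longer of that range's two sides from the median, so a reaction beyond the end nearer the median can still lie inside it.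

How often such an estimate holds was counted on some computed cases of the class; for further cases it may hold less often.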